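`N1=C(/[C:5](C(N1c1ccc(cc1)Cl)=O)=[CH:4]/[N:7]1[CH2:10][CH2:8][N:3]([CH2:9][CH2:6]1)[C:1]([CH3:2])=O)C`

I start at the ring C9-C6-N7-C10-C8-N3, a piperazine, and this ring is the part that moves. I look at the whole molecule: `N1=C(/[C:5](C(N1c1ccc(cc1)Cl)=O)=[CH:4]/[N:7]1[CH2:10][CH2:8][N:3]([CH2:9][CH2:6]1)[C:1]([CH3:2])=O)C`.

I walk around the ring first. N3 and N7 face each other across it. C6, C9, C8 and C10 are plain methylene groups, and they carry nothing else. N3 holds an acetyl group through C1, and C1 bears the carbonyl oxygen and the methyl carbon C2. N7 holds C4, a methine carbon, and C4 is double-bonded to C5. C5 sits in a pyrazolone ring. That ring carries a methyl group, its own carbonyl group and, on a ring nitrogen, a para-chlorophenyl group. Every bond stays in place during this motion, and both arms ride on the ring nitrogens. I follow the ring and watch those arms.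

The motion is a piperazine ring passing out of its chair. I take my numbers from one place. Both geometries and energies were produced by OrbMol v2 (a neural network potential).

The drawing leaves me with questions. Which shapes does the ring rest in? How deep is its pucker along the way? Does the acetyl nitrogen stay flat about its bond to C1 at the top of the path? Does the arm on N7 turn about its bond to C4 up there? What does the trip cost?

A chair lies at the start and a twist-boat at the end. The total pucker of the ring is 0.56 Å in the chair, 0.58 Å in the transition structure and 0.78 Å in the twist-boat. The departure from flat about C1-N3 measures about 0° at the saddle point. The twist about N7-C4 (zero when flat) measures about 10° at the saddle point.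

I note what stands behind these numbers. The potential was fitted to ωB97M-V/def2-TZVPD. Now I turn to the energies. Gas-phase electronic energy is meant, measured from the starting minimum. I find a climb of 6.5 kcal/mol to the saddle point. One starting conformer stands behind the barrier. The second minimum sits 1.5 kcal/mol above the first. I also write down a barrier of 5.0 kcal/mol for the way back. Other ways out of this chair, and the other chair, were not computed.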